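The forecaster saw the structures and the bonds that change, and it saw no number from the calculation. What it saw goes on our board: `C1[C@H]([N:1](C)[C@@H](c2ccccc2)C1)c1cccnc1.[CH2:8](C(=O)NC)[Cl:2]>>CNC(=O)[CH2:8][N@+:1]1(C)[C@@H](c2ccccc2)CC[C@H]1c1cccnc1.[Cl-:2]`. As drawn, the step is a substitution of halide by a tertiary amine. We read off the drawing that N1 is the ring nitrogen of the substrate and carries a methyl group, and that its two ring neighbours bear a phenyl ring and a pyridyl ring. C8 is the methylene carbon of the chloroacetamide, bonded to Cl2 and to the amide carbonyl carbon. N1-C8 forms and C8-Cl2 breaks.

The forecaster reasoned that two neutral partners would give an ion pair here. It reasoned that only the pair's own electrostatics would stabilise the separating charges. The forecaster thought the amide carbonyl would help substitution at C8. It thought the amide hydrogen could reach toward the departing chloride. Both effects should ease the barrier. It thought the large framework of the amine could stabilise the positive charge through polarisation. On the other side, the forecaster reasoned that the groups around N1 would hinder the approach to C8. The forecaster concluded that a balance of these effects would set the barrier. It expected C8-Cl2 to be strongly stretched at the saddle point. It expected N1-C8 to stay noticeably longer than in the product because the groups around N1 would prevent a tighter approach.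

Now we turn to the calculation. Both geometries and energies come from OrbMol v2, which is a neural network potential. The measure is gas-phase electronic energy, from the partners' complex, where nothing else is named. How high is the step? The computation shows a 32.0 kcal/mol barrier. The blind guess of 24.0 kcal/mol for the barrier lies 8.0 kcal/mol under the calculated value. The path started from one starting conformer.

We look next at the saddle point itself. GFN2-xTB provided the Wiberg bond orders and the charges. Around C8 the optimised structure shows an angle N1-C8-Cl2 of 168° at the saddle. The two changing bonds carry an N1-C8 bond order of 0.37 at the saddle point and a C8-Cl2 bond order of 0.49.

For the new bond we write N1-C8 measuring 1.50 Å at the product end of the path beside N1-C8 measuring 2.03 Å at the saddle. The forecast of 2.00 Å for N1-C8 is 0.03 Å shorter than the calculated value. For the carbon-chlorine bond, the board holds C8-Cl2 measuring 1.79 Å at the reactant end of the path and C8-Cl2 measuring 2.33 Å at the transition state. The forecast of 2.35 Å for C8-Cl2 is 0.02 Å longer than the calculated value. The potential approximates ωB97M-V/def2-TZVPD.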